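Let's start with what you can read off the drawing, before any calculation enters. Here is the step: `CCc1cccc([C:8]#[N+:9][S-:3])c1.CO[CH:4]=[CH2:2]>>CCc1cccc([C:8]2=[N:9][S:3][CH2:2][C@@H:4]2OC)c1`. On the left, C8 is bonded to a benzene ring that bears an ethyl group in the meta position. On its other side, C8 is triply bonded to N9, which carries a formal plus charge and is joined to S3, which carries a formal minus charge. In the second molecule, C4 bears a methoxy group and one hydrogen, and C2 is a methylene end, double-bonded to C4.

Now compare the two sides of the arrow. Two bonds form, C8-C4 and S3-C2. C4-C2 drops to a single bond, and C8-N9, drawn triple on the left, is drawn double on the right. The molecule on the right holds a five-membered ring. Walk around that ring and you meet C8, N9, S3, C2 and C4, in that sequence. C8 keeps its benzene ring, and C4 keeps its methoxy group and is drawn as a stereocentre.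

The step drawn here, read from left to right, is a 1,3-dipolar cycloaddition of a nitrile sulfide to an alkene. Along the path the bonds change in one stage.

You need two conventions for what comes next. Energies are given in electronic energy at B3LYP-D3(BJ)/def2-SVP in the gas phase, unless something else is named, and a barrier is counted from the complex of the two partners. Bond orders are Wiberg bond orders in the IAO basis and charges are IAO charges.

Follow the path from the reactant end, and take the pairs C8 with C4 and S3 with C2: at 2% of the stretch of the path in which the bonds change the electronic energy at B3LYP-D3(BJ)/def2-SVP in the gas phase is 9.7 kcal/mol above the complex of the two partners, with C8-C4 at 2.62 Å (bond order 0.05), S3-C2 at 2.95 Å (0.06). Keep your eye on those four atoms, the two carbons C8 and C4, the sulfur S3 and the methylene carbon C2.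

Where does the transition state lie? The transition state lies at 39% of the stretch of the path in which the bonds change, and judged by how far the bond changes have come, the transition state is early.

How high is the barrier there? The calculation gives a 17.8 kcal/mol barrier in electronic energy above the complex of the two partners at B3LYP-D3(BJ)/def2-SVP in the gas phase. Right beside it stands a 20.7 kcal/mol barrier in electronic energy above the complex of the two partners at ωB97M-V/def2-TZVP//B3LYP-D3(BJ)/def2-SVP in the gas phase.

Go back to C8-C4 and S3-C2 at the saddle point: at 39% of the stretch of the path in which the bonds change the electronic energy at B3LYP-D3(BJ)/def2-SVP in the gas phase is 17.8 kcal/mol above the complex of the two partners, with C8-C4 at 2.19 Å (bond order 0.33), S3-C2 at 2.65 Å (0.30).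

At 39% of that stretch the path is not yet at its end: the energy there lies 47.7 kcal/mol above the minimum at the product end of the path. The step as drawn comes to a -29.9 kcal/mol reaction energy in electronic energy between the minima at the two ends of the path at B3LYP-D3(BJ)/def2-SVP in the gas phase. This step's reaction energy is better taken from ωB97M-V/def2-TZVP, which on the same geometries gives -39.7 kcal/mol.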